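`COc1cccc([N@@+:3](C)([CH2:9][C:8]#[CH:4])[O-:1])c1>>COc1cccc([N:3](C)[O:1][CH:4]=[C:8]=[CH2:9])c1`

`C[N@+:3](c1ccco1)([CH2:9][C:8]#[CH:4])[O-:1]>>C[N:3](c1ccco1)[O:1][CH:4]=[C:8]=[CH2:9]`

As drawn, from left to right, either reaction is a [2,3] shift of propargylamine N-oxides to O-allenyl hydroxylamines.

The 3-methoxyphenyl member and the 2-furyl member share the same reacting core. Each starts as a tertiary amine oxide: N3 has a formal plus charge and carries the oxide oxygen O1, which has a formal minus charge, along with a methyl group and a propargyl chain. That chain runs from N3 through the methylene carbon C9 to C8, and C8 is joined by a triple bond to C4, the alkyne carbon at the end, which bears one hydrogen. In both reactions C4-O1 forms and C9-N3 breaks. C4-C8 is a triple bond in the reactant and a double bond in the product, and C8-C9 rises to a double bond.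

The one group that differs sits directly on N3, the atom that loses its bond to C9. In the 3-methoxyphenyl member, a benzene ring is attached to N3, with its methoxy group meta to that link. In the 2-furyl member, a furan ring is attached to N3 through the carbon next to the ring oxygen. The benzene ring has six ring atoms; the furan ring has five.

In each product, N3 is a neutral nitrogen holding the methyl group, the ring group and O1. O1 links N3 to C4, and C4, C8 and C9 form an allene that ends in the methylene carbon C9.

One set of geometries, from B3LYP-D3(BJ)/def2-SVP, serves both kinds of energy, and the harmonic frequencies come from there too; the level and the medium stay the same throughout: B3LYP-D3(BJ)/def2-SVP, in the gas phase; the zero of both barriers is the reactant at its lowest located minimum; gaps of 1.0 kcal/mol or less are left uncalled; to get the zero-point-corrected energy, the harmonic vibrations' zero-point energy is added to the electronic energy.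

For the 3-methoxyphenyl member the barrier in electronic energy is 12.3 kcal/mol, for the 2-furyl member it is 10.8 kcal/mol; the 2-furyl member's is the lower by 1.5 kcal/mol.

The 3-methoxyphenyl member's barrier stands at 10.7 kcal/mol and the 2-furyl member's at 9.1 kcal/mol in the zero-point-corrected energy: the 2-furyl member has the lower barrier, by 1.6 kcal/mol.

Going from electronic energy to the zero-point-corrected energy, the barrier of the 3-methoxyphenyl member moves by -1.6 kcal/mol, that of the 2-furyl member by -1.7 kcal/mol; the 2-furyl member's barrier less the 3-methoxyphenyl member's makes a gap of -1.5 kcal/mol before the change and of -1.6 kcal/mol after, a move of 0.1 kcal/mol.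

Across 46 counted pairs of 36 reactions in this class, a barrier's move has a median size of 1.7 kcal/mol, a gap's move one of 0.1 kcal/mol, and eight of ten gaps move by no more than 0.1 kcal/mol; where the gap is called in electronic energy, in 18 pairs, the order holds in the zero-point-corrected energy in 16, turns in none and is too close to call in 2; this pair is among those counted.

Should a further pair of this class come up, carry the gap over from electronic energy to the zero-point-corrected energy unchanged and allow 0.1 kcal/mol, which covers eight cases of ten; the barriers themselves move at least twice as far: 1.7 kcal/mol in the median against 0.1 kcal/mol; none of these numbers says how accurate the harmonic treatment is.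

The gap of this pair moves by 0.1 kcal/mol, which lies within the 0.1 kcal/mol that covers eight cases of ten; and the order stands: the lower barrier is the 2-furyl member's in electronic energy and in the zero-point-corrected energy.

How often such an estimate holds was counted on some computed cases of the class; for further cases it may hold less often.

Outside that comparison, on the same geometries, the more reliable ωB97M-V/def2-TZVP gives electronic barriers of 22.2 kcal/mol for the 3-methoxyphenyl member and 21.1 kcal/mol for the 2-furyl member.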